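`C[C:9](N)=[O:7].[NH2:2][NH2:6]>>C[CH:9](N)[OH:7].[H]/[N:2]=[N:6]\[H]`

Of the atoms in the amide's carbonyl group and the hydrazine's nitrogen pair, is it the carbonyl carbon whose charge turns negative by the widest margin on the way to the transition state?

As drawn, an acetamide molecule meets a hydrazine molecule, and two hydrogens cross from the nitrogens to the carbonyl group. C9-H6 forms and O7-H2 forms; N6-H6 breaks and N2-H2 breaks. The products are an amino alcohol and a diazene.

For the names used below, partner A is `[NH2:2][NH2:6]`, which bears N2, H2, H6 and N6, and partner B is `C[C:9](N)=[O:7]`, which bears O7 and C9. In the computed path, where the path begins and where it ends, the molecules lie side by side in one complex.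

The IAO charges on the named atoms, at B3LYP-D3(BJ)/def2-SVP, in e, each at the reactant end of the path, at the transition state and at the product end: H6 0.21, 0.14, 0.10; N6 -0.45, -0.27, -0.19; N2 -0.47, -0.35, -0.19; H2 0.25, 0.29, 0.32; O7 -0.50, -0.50, -0.59; C9 0.45, 0.28, 0.22.

C9 is the carbonyl carbon of the amide, flanked by the methyl group, the amino group and O7, and on the way to the transition state C9 has become more negative by 0.17 e: the largest such shift among the named atoms. N6 is the hydrazine nitrogen that holds H6, the hydrogen bound for carbon, and the largest shift toward positive charge among the named atoms on the way to the transition state is N6's: 0.18 e. For the hydrazine with all its hydrogens counted in, partner A as a whole bears a net charge of +0.25 e at the transition state: it has given up that much negative charge to the other partner.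

Again reactant end, transition state, product end of the path: the Wiberg orders (IAO basis, at B3LYP-D3(BJ)/def2-SVP) of the bonds that change: C9-H6 0.00, 0.49, 0.92; O7-H2 0.05, 0.50, 0.79; N6-H6 0.93, 0.43, 0.00; N2-H2 0.87, 0.39, 0.08; N6-N2 1.04, 1.44, 2.05; C9-O7 1.68, 1.19, 0.95.

The reacting atoms C9, O7, H2, N2, N6 and H6 form a ring of six at the transition state, and around that ring the bonds that form or break have come about equally far at the transition state: between 53% and 61% of their change in bond order.

The Wiberg orders of an atom's own changing bonds, summed at the reactant end of the path, then at the transition state, then at the product end: C9 (C9-H6 and C9-O7): 1.68, 1.68, 1.87, with a value at the transition state that is neither its lowest nor its highest by as much as 0.10; N6 (N6-H6 and N6-N2): 1.97, 1.87, 2.05, with its lowest value at the transition state.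

For this double hydrogen transfer onto the amide carbonyl group the calculation finds a 60.7 kcal/mol barrier in electronic energy above the separated molecules at ωB97M-V/def2-TZVP//B3LYP-D3(BJ)/def2-SVP in the gas phase.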